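`FC(F)(F)[C:4]([CH:7]=[C:2]=[O:1])=[O:5].Cl[C:10]#[CH:8]>>FC(F)(F)[c:4]1[cH:7][c:2](=[O:1])[c:10](Cl)[cH:8][o:5]1`

`Cl[C:4]([CH:7]=[C:2]=[O:1])=[O:5].Cl[C:10]#[CH:8]>>Cl[c:4]1[cH:7][c:2](=[O:1])[c:10](Cl)[cH:8][o:5]1`

Each of the two reactions drawn here, read from left to right, is a [4+2] cycloaddition of an alpha-oxoketene with an alkyne to a 4H-pyran-4-one.

The trifluoromethyl member and the chloro member share one alkyne and one reacting skeleton. The alkyne is chloroacetylene: C10 carries the chlorine, C8 carries a hydrogen, and C8-C10 is the triple bond. The other molecule in each member is a ketene with a carbonyl attached: O1 is double-bonded to C2, C2 is double-bonded to C7, C7 bears a hydrogen and is joined to C4, and C4 is double-bonded to O5. In both members two bonds form, O5-C8 and C2-C10, and no bond breaks outright. Around the new ring the drawn bonds shift: O5-C4 drops to a single bond, C7-C2 drops to a single bond, C4-C7 rises to a double bond, and C8-C10 goes from triple to double. The one group changed is the group on C4: a trifluoromethyl group in the trifluoromethyl member, a chlorine atom in the chloro member. C4 takes on no new partner, but it stands next to O5, which does, and its own bonds to O5 and C7 change order. Each product is a six-membered ring holding one oxygen. In that ring C2 keeps O1 as a carbonyl, the chlorine from the alkyne stays on C10, and the varied group stays on C4.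

Every barrier below is an electronic energy at B3LYP-D3(BJ)/def2-SVP; no lower barrier is named where the two lie within 1.0 kcal/mol; both members' barriers are counted from the separated molecules; one set of geometries, from the gas phase, serves both media.

In the gas phase, the trifluoromethyl member has a barrier of 17.0 kcal/mol and the chloro member one of 20.8 kcal/mol; the trifluoromethyl member's is the lower by 3.8 kcal/mol.

In a conductor-like polarizable continuum model of acetonitrile the calculation gives 19.7 kcal/mol for the trifluoromethyl member and 23.3 kcal/mol for the chloro member: the two lie 3.6 kcal/mol apart, and the trifluoromethyl member has the lower barrier.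

The trifluoromethyl member's barrier moves by +2.7 kcal/mol from the gas phase to the conductor-like model of acetonitrile, the chloro member's by +2.5 kcal/mol: the gap (the chloro member's barrier less the trifluoromethyl member's) goes from +3.8 kcal/mol to +3.6 kcal/mol and so moves by 0.2 kcal/mol.

Across 299 counted pairs of 216 reactions in this class, a single barrier moves by a median of 2.6 kcal/mol, the gap of a pair by a median of 0.4 kcal/mol, signs left aside; eight of ten gaps keep within 0.7 kcal/mol; among the 196 pairs with a called gap in the gas phase the order is the same in the conductor-like model of acetonitrile for 170, the other way round for 2 and too close to call for 24; the count holds this pair too.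

As for a further pair of this class, the gap in the gas phase carries over to the conductor-like model of acetonitrile as it is, within 0.7 kcal/mol in eight cases of ten; the barriers themselves move at least twice as far: 2.6 kcal/mol in the median against 0.4 kcal/mol; none of these numbers says how accurate the continuum model is.

The gap of this pair moves by 0.2 kcal/mol, which lies within the 0.7 kcal/mol of eight in ten; and the order stands: the lower barrier is the trifluoromethyl member's in the gas phase and in the conductor-like model of acetonitrile.

How often such an estimate holds was counted on some computed cases of the class; for further cases it may hold less often.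

Outside that comparison, on the same geometries, the more reliable ωB97M-V/def2-TZVP gives gas-phase barriers of 25.0 kcal/mol for the trifluoromethyl member and 28.5 kcal/mol for the chloro member.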